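Let us put one step on the board and read it together: `CN(C)C(=O)c1cc[c:1]([N+:2]#[C-:6])cc1>>CN(C)C(=O)c1cc[c:1]([C:6]#[N:2])cc1`. What sits on the reacting atoms? On the left, C1 is one carbon of a benzene ring, and it carries the isocyano group through N2, with C6 as the terminal atom of that group. As drawn, N2 bears a formal positive charge, C6 bears a formal negative charge, and a triple bond joins the two. Next to C1 stand two ring carbons, each with one hydrogen. Across the ring from C1, in the para position, sits a dimethylamide group, joined to the ring through its carbonyl carbon. Its nitrogen carries two methyl groups.

Now look at the right side. What has changed? C1 carries C6, and N2 is the terminal atom, so the isocyano group has become a cyano group and the formal charges are gone. The ring, the carbonyl and the two methyl groups appear as they did on the left, and the para relation stands as well. Does any atom enter or leave? No: both sides hold the same atoms, so this is the isomerisation of a single molecule. Which bonds must change? Two of them: the C1-C6 bond forms and the C1-N2 bond breaks. And the triple bond of the group? You find it drawn on both sides, so it gets no word of change from us.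

So what does it cost to get from the left side to the right?

Each number in a solvent rests on single points at the gas-phase geometries, in electronic energy at B3LYP-D3(BJ)/def2-SVP, and is set against the gas phase; the barrier is counted from the minimum at the reactant end of the path; up to 0.5 kcal/mol counts as about the same. For the step as drawn, the calculation finds a barrier of 42.2 kcal/mol in the gas phase. With the conductor-like model, acetonitrile raises the barrier by 0.4 kcal/mol; toluene raises it by 0.2 kcal/mol: both count as about the same as in the gas phase. With SMD, acetonitrile lowers the barrier by 0.5 kcal/mol; toluene lowers it by 0.3 kcal/mol: both count as about the same as in the gas phase. For acetonitrile SMD leaves the barrier 0.9 kcal/mol below the conductor-like model's, the larger of the two gaps between the models. Charges are IAO charges. Of the labelled atoms, C1 is the ring carbon para to the dimethylamide group, N2 is the nitrogen of the isocyano group on the left and of the cyano group on the right, and C6 is the carbon of each; at these atoms the C1-C6 bond forms and the C1-N2 bond breaks. Signs aside, the labelled atoms bear about as much charge at the transition state as at the reactant end of the path. In every 100 steps computed alike whose labelled atoms bear about as much charge, signs aside, at the transition state, acetonitrile in the conductor-like model lowers the barrier in 51, raises it in 16 and leaves it about the same in 33: this step belongs to the 33 with about the same barrier; in SMD acetonitrile leaves this step's barrier about the same.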